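What has to change in `C1CC1[C@@H:8]1[O:9][CH2:6]1` to reach `C1CC1[C-:8]=[O+:9][CH3:6]`? Three bonds, as drawn: C8-H8 breaks, C8-C6 breaks, and C6-H8 forms. C8 and C6 are the two carbons of a three-membered ring closed by O9; C8 also carries H8 and a cyclopropyl group, while C6 is a methylene end. Once the ring carbon-carbon link is gone and H8 has crossed over, C6 is a methyl group on O9, and C8 keeps two neighbours, O9 and the cyclopropyl carbon. The reacting atoms H8, C6 and C8 themselves make up a ring of three atoms at the saddle point.

What would one expect before seeing any number? The forecaster reasoned that turning a closed-shell epoxide into a species with a divalent carbon should be intrinsically expensive, with the cyclopropyl group and the oxygen lone pairs expected to ease the cost somewhat at C8. For the geometry, the forecaster expected the hydrogen shift to define the saddle and to be lopsided: the old bond to H8 moderately stretched, the new one still long. From that it argued that, counted in bond order, the loss of the old bond should be the further advanced of the two.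

So the first thing to know is where H8 sits. At B3LYP-D3(BJ)/def2-SVP in the gas phase, the calculation gives C6-H8 at 1.28 Å and C8-H8 at 1.39 Å and C8-C6 at 1.83 Å at the transition state. On the new bond, the forecast of 1.40 Å for C6-H8 came out 0.12 Å too long, which counts as a hit. On the old one, the forecast of 1.30 Å for C8-H8 came out 0.09 Å too short, which counts as a hit. Even so, the guess that the new bond would still be longer than the old one did not hold: H8 sits closer to C6 than to C8.

Do lengths decide how far each bond has come? Bond orders speak to that question. C8-H8 has come 57% of the way from its reactant to its product Wiberg bond order, and C6-H8 has come 51% of the way from its reactant to its product Wiberg bond order. For the ring bond, C8-C6 has come 54% of the way from its reactant to its product Wiberg bond order. On the two bonds to H8, the blind forecast that C8-H8 would be further along than C6-H8 at the transition state has the numbers leaning in its favour: they put C8-H8 ahead in bond-order progress, though not by enough on every measure for a firm call.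

Where then does the saddle lie between the two ends? The calculation finds a mean progress of 54% over the three forming and breaking bonds (by Wiberg bond order) at the transition state, and the transition state is central.

Does the path pause anywhere along the way? At this level, the path runs in one stage.

Only now the cost. What does this level give for the climb, and where does the step end? The answer is a barrier of 74.6 kcal/mol in electronic energy above the minimum at the reactant end of the path, and next to it stands a reaction energy of 38.0 kcal/mol in electronic energy. On the height, the forecast of 64.0 kcal/mol for the barrier in electronic energy came out 10.6 kcal/mol too low.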